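`COC(=O)[C@:3]12[C@@H](C)[C@H](OC)[C@H:7]([CH:8]=[CH:1]1)[O:6][C:2]2=O`

The bridgehead carbon C3 of `COC(=O)[C@:3]12[C@@H](C)[C@H](OC)[C@H:7]([CH:8]=[CH:1]1)[O:6][C:2]2=O` bears a methyl ester group and has three further carbon neighbours: C1, C2 and a ring carbon that carries a methyl group. The second bridgehead, C7, bears one hydrogen and is bonded to O6, to C8 and to a ring carbon that carries a methoxy group; this carbon is bonded in turn to the methyl-bearing carbon. Three bridges of two atoms each join C3 and C7: C1 and C8, linked by a double bond; the two substituted ring carbons; and the lactone unit of C2 and O6, in which C2 also holds a carbonyl oxygen. The products are `COC(=O)[C:3]1=[CH:1][CH:8]=[CH:7][C@@H](OC)[C@@H]1C` and `O=[C:2]=[O:6]`. As drawn, from left to right, this step is a retro-Diels-Alder loss of carbon dioxide from the bicyclic adduct of a 2-pyrone and an alkene. Two bonds break, C3-C2 and C7-O6, and C2 leaves the bicycle with O6 and its carbonyl oxygen, as O6-C2 rises to a double bond. In the six-membered carbocycle, C3-C1 rises to a double bond, C8-C7 rises to a double bond, and C1-C8 drops to a single bond. The atoms C3, C1, C8 and C7 make up the diene of the product, and the ester group stands on its end carbon C3. The barriers told here are electronic energies, all at B3LYP-D3(BJ)/def2-SVP; every barrier is taken from the reactant at its lowest located minimum; nothing was optimised in a solvent model: the gas-phase geometries are kept, and the energy in such a model is computed on them as they are. This step's barrier is 29.6 kcal/mol in the gas phase and 28.9 kcal/mol in a conductor-like polarizable continuum model of toluene: the change of medium shifts the barrier by -0.7 kcal/mol. In the class as counted, 400 steps, the median of the shifts is -0.9 kcal/mol, and -1.2 kcal/mol to -0.3 kcal/mol is the span of eight in ten; this step, itself counted, lies within that span. If a further step of this class is in question, take 0.9 kcal/mol off its barrier in the gas phase to estimate the one in the conductor-like model of toluene, the margin being 0.6 kcal/mol, the farthest that the span runs from its median; the margin takes up the spread of the shift: how near a continuum model comes to a real solvent is another matter; at 0.6 kcal/mol the margin is over half of the median's 0.9 kcal/mol: the rule says which way the barrier shifts rather than how far. On the present step 29.6 kcal/mol less 0.9 kcal/mol comes out at 28.7 kcal/mol; in the conductor-like model of toluene the calculation finds 28.9 kcal/mol, so that 0.2 kcal/mol lies between the two, inside the margin; without the 0.9 kcal/mol of the rule the gap is 0.7 kcal/mol. On the same geometries the more reliable ωB97M-V/def2-TZVP gives this step a gas-phase barrier of 37.1 kcal/mol.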